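`C[C:5](=N)[CH3:8].C[NH:7]C`

Start with the imine of acetone: its carbon C5 carries a double bond to a nitrogen with one hydrogen, plus two methyl groups, and C8 is one of those methyls. Its partner is dimethylamine, where N7 bears two methyl groups and the hydrogen H7. Both molecules are neutral as drawn. The reaction, with its reacting atoms labelled, is `C[C:5](=N)[CH3:8].C[NH:7]C>>[H]/N=[C:5](/C)[N:7](C)C.[CH4:8]`. What changes in this step is this: a carbon-hydrogen bond forms, a carbon-nitrogen bond forms, a carbon-carbon bond breaks and a hydrogen-nitrogen bond breaks; the class of this step holds steps that start from two molecules, taken from a public data set and computed anew, that share one pattern of such changes with it. For the class it counts which bonds change and which of them share an atom, nothing else in the molecules; no member has more than 10 non-hydrogen atoms.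

C5 is the carbon that gives up a methyl group and takes on the amine nitrogen: C8-C5 breaks and N7-C5 forms. C8 starts as a plain methyl group with three hydrogens of its own. In the same step N7-H7 breaks, and the freed hydrogen goes to the departing methyl carbon, where H7-C8 forms. At the saddle point N7, H7, C8 and C5 form a ring of four atoms. The new bond in the product `[H]/N=[C:5](/C)[N:7](C)C` runs from C5 to N7: C5 now bears the dimethylamino nitrogen where C8 stood, and N7 bears C5 where H7 stood. C8 with H7 leaves as methane, `C`, a carbon with four hydrogens.

Geometries from B3LYP-D3(BJ)/def2-SVP; on them electronic energies in the gas phase, barriers from the separated molecules. -7.8 kcal/mol: by so much this step's barrier moves from B3LYP/def2-SVP, 77.3 kcal/mol, to B3LYP-D3(BJ)/def2-SVP, 69.5 kcal/mol. For that change the class's median is -6.2 kcal/mol over 90 steps computed alike; eight of ten lie between -7.7 kcal/mol and -4.5 kcal/mol; this step lies under the lower end of that span. The rule to carry over to a next step of this class computed alike: barrier at B3LYP/def2-SVP plus the class's median gives the barrier at B3LYP-D3(BJ)/def2-SVP, within 1.7 kcal/mol for eight of ten or more of the steps counted. Taken as it is, this step's barrier at B3LYP/def2-SVP misses the one at B3LYP-D3(BJ)/def2-SVP by 7.8 kcal/mol; the sum with the median, 71.1 kcal/mol, is 1.6 kcal/mol off, within the allowance; the allowance is the longer of the span's two sides from the median, so a step beyond the end nearer the median can still lie within the allowance. The 90 steps counted include this step.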